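`Brc1cccc([C:10]2=[CH:6][C:3](=[O:4])[C:8](=[O:2])[O:9]2)c1`

The reactant is a five-membered ring of C10, C6, C3, C8 and O9. C3 carries the carbonyl oxygen O4 and C8 carries the carbonyl oxygen O2. C3 and C8 are directly bonded, so the two carbonyl groups stand side by side. C8 is also bonded to the ring oxygen O9, which links it to C10. C10 bears an aryl ring with a bromine in the meta position, and a ring double bond joins C10 to C6, which carries one hydrogen.

As drawn, the step is `Brc1cccc([C:10]2=[CH:6][C:3](=[O:4])[C:8](=[O:2])[O:9]2)c1>>Brc1cccc([C:10]([CH:6]=[C:3]=[O:4])=[O:9])c1.[C-:8]#[O+:2]`. As drawn, from left to right, this step is a loss of carbon monoxide from a furan-2,3-dione to an alpha-oxoketene. Two ring bonds must break, O9-C8 and C8-C3, and C8 departs with O2. O9-C10 rises to a double bond, C6-C10 drops to a single bond, C3-C6 rises to a double bond and C8-O2 rises to a triple bond.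

The forecaster reasoned that two adjacent carbonyls in a small ring and the departure of a very stable diatomic would favour the fragmentation. Against that, a ketene should be less stable than an ordinary carbonyl. The forecaster thought the lost enol ester linkage a stabilising one. The forecaster concluded that the electronic reaction energy should be uphill. The forecaster assumed that the entropy gain would stay outside a bare electronic energy. For the barrier, the forecaster argued from the moderate heating that a ring decarbonylation of this kind should need.

What follows is electronic energy at ωB97M-V/def2-TZVP on geometries from B3LYP-D3(BJ)/def2-SVP in the gas phase wherever nothing else is named, with each barrier counted from the reactant at its lowest located minimum. The calculation finds a barrier in electronic energy above the reactant at its lowest located minimum at ωB97M-V/def2-TZVP//B3LYP-D3(BJ)/def2-SVP in the gas phase that comes to 27.7 kcal/mol. The blind forecast of 34.0 kcal/mol for the barrier in electronic energy above the reactant at its lowest located minimum at ωB97M-V/def2-TZVP//B3LYP-D3(BJ)/def2-SVP in the gas phase was 6.3 kcal/mol too high.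

The count can also start from the end of the path itself, and from there the saddle point stands at a barrier in electronic energy above the minimum at the reactant end of the path at ωB97M-V/def2-TZVP//B3LYP-D3(BJ)/def2-SVP in the gas phase that comes to 27.7 kcal/mol.

Other functionals and basis sets can be applied to the same structures. With the saddle point and the minima on both sides kept as optimised at B3LYP-D3(BJ)/def2-SVP, the barrier in electronic energy above the reactant at its lowest located minimum in the gas phase comes to 28.0 kcal/mol at B3LYP-D3(BJ)/def2-SVP, 26.9 kcal/mol at B3LYP-D3(BJ)/6-31G(d), 30.4 kcal/mol at M06-2X/6-31G(d), 31.9 kcal/mol at PBE0-D3(BJ)/def2-TZVP and 27.7 kcal/mol at ωB97M-V/def2-TZVP. Set against the geometry's own method, going from B3LYP-D3(BJ)/def2-SVP to B3LYP-D3(BJ)/6-31G(d)//B3LYP-D3(BJ)/def2-SVP, in electronic energy in the gas phase, lowers the barrier, counted from the reactant at its lowest located minimum, by 1.1 kcal/mol. In the same comparison, going from B3LYP-D3(BJ)/def2-SVP to M06-2X/6-31G(d)//B3LYP-D3(BJ)/def2-SVP, in electronic energy in the gas phase, raises the barrier, counted from the reactant at its lowest located minimum, by 2.5 kcal/mol. Likewise, going from B3LYP-D3(BJ)/def2-SVP to PBE0-D3(BJ)/def2-TZVP//B3LYP-D3(BJ)/def2-SVP, in electronic energy in the gas phase, raises the barrier, counted from the reactant at its lowest located minimum, by 4.0 kcal/mol.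

A continuum solvent comes last. For the polar medium, going from the gas phase to a conductor-like polarizable continuum model of acetonitrile at B3LYP-D3(BJ)/def2-SVP, in electronic energy, raises the barrier, counted from the reactant at its lowest located minimum, by 3.4 kcal/mol, and going from the gas phase to the SMD (solvation model based on density) continuum model of acetonitrile at B3LYP-D3(BJ)/def2-SVP, in electronic energy, raises the barrier, counted from the reactant at its lowest located minimum, by 4.6 kcal/mol. For the aromatic medium, going from the gas phase to a conductor-like polarizable continuum model of toluene at B3LYP-D3(BJ)/def2-SVP, in electronic energy, raises the barrier, counted from the reactant at its lowest located minimum, by 1.8 kcal/mol, and going from the gas phase to the SMD (solvation model based on density) continuum model of toluene at B3LYP-D3(BJ)/def2-SVP, in electronic energy, raises the barrier, counted from the reactant at its lowest located minimum, by 2.9 kcal/mol.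

The step leads to the ketene and carbon monoxide. The path ends at a reaction energy of 11.8 kcal/mol in electronic energy between the minima at the two ends of the path at ωB97M-V/def2-TZVP//B3LYP-D3(BJ)/def2-SVP in the gas phase. The geometry's own method has a reaction energy of 18.6 kcal/mol in electronic energy between the minima at the two ends of the path at B3LYP-D3(BJ)/def2-SVP in the gas phase. The separated products stand at a reaction energy of 13.7 kcal/mol in electronic energy between the separate, relaxed molecules of the two sides at ωB97M-V/def2-TZVP//B3LYP-D3(BJ)/def2-SVP in the gas phase. The blind forecast of 9.0 kcal/mol for the reaction energy in electronic energy between the separate, relaxed molecules of the two sides at ωB97M-V/def2-TZVP//B3LYP-D3(BJ)/def2-SVP in the gas phase was 4.7 kcal/mol too low.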